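`O=[C:1]=[CH2:5].C=[CH:7][C:8](=O)C#N`

The ring of atoms in which the bonds change has four members at the saddle point: C1, C5, C8 and C7. The reaction as drawn is `O=[C:1]=[CH2:5].C=[CH:7][C:8](=O)C#N>>C=[CH:7][C:1](=O)[CH2:5][C:8](=O)C#N`. Sorted by what happens to the bonds, this step stands with steps that start from two molecules, from a public data set, recomputed at one level, in which likewise two carbon-carbon bonds form, a carbon-carbon bond breaks and a carbon-carbon double bond becomes a single bond. The class takes in which changing bonds share an atom and leaves out all else in a structure; in size the members go up to 10 non-hydrogen atoms.

What are the two molecules? One is ketene, `O=[C:1]=[CH2:5]`, a chain of two carbons. C1 carries no hydrogen: it has a double bond to oxygen and a double bond to C5, the methylene end. The other is acryloyl cyanide, `C=[CH:7][C:8](=O)C#N`. Its C8 is a carbonyl carbon, and it bears the oxygen, the cyano group and C7. C7 is the inner carbon of a vinyl group, with one hydrogen and a double bond to a terminal methylene.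

Which bonds change, and between which atoms? C5-C8 forms and joins the methylene end of ketene to the carbonyl carbon of acryloyl cyanide. C1-C7 forms and joins the central carbon of ketene to the vinyl carbon. C8-C7 breaks, and C5-C1 drops to a single bond.

What is new in the product, `C=[CH:7][C:1](=O)[CH2:5][C:8](=O)C#N`? C5 is now a methylene group set between two carbonyl carbons. C1 bears its oxygen, C5 and the vinyl group, and C8 bears its oxygen, C5 and the cyano group.

In this class two molecules meet at the saddle point; level, geometries and harmonic frequencies: B3LYP-D3(BJ)/def2-SVP; ideal gases, 298.15 K, 1 atm each; barriers count from the separated molecules. Zero-point energy, thermal enthalpy and entropy all change on the way up; the first two changes, and minus the temperature times the third, make the electronic barrier a free energy of activation. For this step the calculation gives 50.0 kcal/mol in electronic energy and 62.8 kcal/mol in free energy: its correction is +12.8 kcal/mol. By itself the entropy term is +12.8 kcal/mol: two molecules that moved freely are one unit at the saddle point, and that motion is now vibration. 186 of this class's steps give a median correction of +13.8 kcal/mol; their middle four fifths span +12.2 kcal/mol to +15.2 kcal/mol; the step told here lies inside that range. A margin of 1.6 kcal/mol around the electronic barrier plus 13.8 kcal/mol took in at least four in five of these steps: keep it for a further step. 50.0 kcal/mol plus 13.8 kcal/mol makes 63.8 kcal/mol; computed: 62.8 kcal/mol; the gap, 1.0 kcal/mol, lies inside the margin.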